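A forecaster of this step could see the structures and the bonds that change, along with the method and the medium of the calculation; it could see none of the calculated numbers. The reaction as drawn is `Clc1cccc(/[CH:7]=[S+:3]/[O-:5])c1.C[C:8]#[C:6]CC#N>>C[C:8]1=[C:6](CC#N)[C@@H:7](c2cccc(Cl)c2)[S:3][O:5]1`. The step drawn here, read from left to right, is a 1,3-dipolar cycloaddition of a sulfine (a thiocarbonyl oxide) to an alkyne. Partner A is `[O-:5]/[S+:3]=[CH:7]/c1cccc(Cl)c1`, which bears S3, O5 and C7, and partner B is `C[C:8]#[C:6]CC#N`, which bears C6 and C8. In partner A, S3 stands between O5 and C7, and C7 carries a hydrogen and the chlorophenyl ring. In partner B, C6 and C8 are joined by a triple bond; C8 carries a methyl group and C6 a cyanomethyl group. The product `C[C:8]1=[C:6](CC#N)[C@@H:7](c2cccc(Cl)c2)[S:3][O:5]1` joins these atoms in a ring of five, running C7, S3, O5, C8, C6. C7-C6 and O5-C8 are new bonds, C7-S3 drops to a single bond, and C6-C8 is drawn double in the product.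

From these structures the forecaster reasoned that the alkyne would be unactivated. It thought that the methyl and cyanomethyl groups would polarise the triple bond only weakly. The forecaster judged that partner B would have to distort from linearity. It expected the ring on C7 to add a cost at that terminus. In the forecaster's view the reactivity of partner A would keep the barrier within bounds. The forecaster reasoned that C7 would be the nucleophilic end of partner A and O5 only a weak electrophile. It expected the main interaction to run between C7 and C6, since the cyanomethyl group on C6 could tolerate some negative character. Hence C7-C6 should stand at the distance of a forming carbon-carbon bond at the saddle point, while O5-C8 should stay at a greater distance. It expected both bonds to be partly formed, the alkyne to be bent only modestly and partner A to stay close to planar. The forecaster concluded that the transition state would sit midway along the path.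

The calculation locates a saddle point with a single imaginary frequency of 383i cm-1, and along the path the bonds change in one stage. Of the stretching of the two forming bonds in the imaginary mode, C7-C6 makes up 53%, and of the stretching of the two forming bonds in the imaginary mode, O5-C8 makes up 47%. Between the carbon termini, the optimised structure has C7-C6 measuring 2.23 Å at the transition state. The forecast of 2.20 Å for C7-C6 was 0.03 Å too short, which counts as a hit. On the oxygen side of the ring, the same structure has O5-C8 measuring 2.18 Å. The forecast of 2.32 Å for O5-C8 was 0.14 Å too long, which counts as a hit. For scale, the closed ring has C7-C6 measuring 1.52 Å at the product end of the path and O5-C8 measuring 1.36 Å.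

Bond orders are Wiberg bond orders in the IAO basis and charges are IAO charges, at B3LYP-D3(BJ)/def2-SVP. The two forming bonds carry a bond order of 0.32 for C7-C6 at the transition state and a bond order of 0.27 for O5-C8. The other three changing bonds carry a bond order of 1.29 for C7-S3, a bond order of 2.41 for C6-C8 and a bond order of 1.16 for O5-S3. On the way to the ring, C7-C6 has covered 32% of the way to its product bond order, and O5-C8 has covered 25% of the way to its product bond order. The two forming bonds have made 29% of their change in bond order on average, with a synchronicity of 0.87 at the transition state. The blind forecast that the transition state would be central does not hold: the saddle point is early.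

Across the two molecules, partner B has given up 0.06 e of charge at the transition state, and partner A has taken up 0.06 e of charge at the transition state. The carbon terminus of partner A shows -0.36 e on C7 at the reactant end of the path and -0.28 e on C7 at the transition state. The alkyne carbon that carries the methyl group shows -0.02 e on C8 at the reactant end of the path and 0.07 e on C8 at the transition state. Among the frontier orbitals, partner A has the HOMO of partner A at -6.4 eV at B3LYP-D3(BJ)/def2-SVP and the LUMO of partner A at -2.8 eV at B3LYP-D3(BJ)/def2-SVP. Partner B has the HOMO of partner B at -7.5 eV at B3LYP-D3(BJ)/def2-SVP and the LUMO of partner B at 0.3 eV at B3LYP-D3(BJ)/def2-SVP. The gap from the HOMO of partner A to the LUMO of partner B at B3LYP-D3(BJ)/def2-SVP, 6.8 eV, is larger than the gap from the HOMO of partner B to the LUMO of partner A at B3LYP-D3(BJ)/def2-SVP, 4.7 eV.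

Energies are given in electronic energy at ωB97M-V/def2-TZVP//B3LYP-D3(BJ)/def2-SVP in the gas phase, unless something else is named, and a barrier is counted from the separated molecules. The step from the two molecules to the ring has a reaction energy in electronic energy between the separate, relaxed molecules of the two sides at ωB97M-V/def2-TZVP//B3LYP-D3(BJ)/def2-SVP in the gas phase that comes to -55.8 kcal/mol. The climb to the saddle point divides into the cost of distorting each partner and the interaction between them: the 10.1 kcal/mol of electronic energy to distort partner A, the 11.2 kcal/mol of electronic energy to distort partner B and the electronic interaction energy of -13.3 kcal/mol between them add up to the barrier of 8.0 kcal/mol in electronic energy above the separated molecules at B3LYP-D3(BJ)/def2-SVP in the gas phase. The electronic distortion energy of partner B at B3LYP-D3(BJ)/def2-SVP in the gas phase, 11.2 kcal/mol, is larger than that of partner A, 10.1 kcal/mol. The final figure for the climb is a barrier in electronic energy above the separated molecules at ωB97M-V/def2-TZVP//B3LYP-D3(BJ)/def2-SVP in the gas phase that comes to 17.7 kcal/mol. The blind forecast of 24.0 kcal/mol for the barrier in electronic energy above the separated molecules at ωB97M-V/def2-TZVP//B3LYP-D3(BJ)/def2-SVP in the gas phase was 6.3 kcal/mol too high.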